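Notes to self on the vinyl shift in `[H]/N=C(\C#CN)C=C`. On seeing the structures, the forecaster thought of a migration of the vinyl group by one atom along the carbon chain. Written with labels the step is `[H]/[N:7]=[C:5](\[C:8]#[C:6][NH2:1])[CH:9]=C>>C=[CH:9][C:8]([C-:6]=[NH2+:1])=[C:5]=[NH:7]`.

What the drawings alone say. C9 is the inner carbon of the vinyl group, and in the reactant it sits on the imine carbon C5. C5 also carries the alkyne carbon C8, and the amino nitrogen N1 hangs on the other alkyne carbon, C6. In the product C9 sits on C8. So C5-C9 breaks and C9-C8 forms, and C5, C8 and C9 are the three atoms that have to come close to one another. The product is drawn as `C=[CH:9][C:8](=[C:5]=[NH:7])[C-:6]=[NH2+:1]`, with a formal negative charge on C6 and a formal positive charge on N1.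

Now the forecast, kept brief. The forecaster pictured a bridged arrangement of three centres with C9 above the pair C5 and C8. The forecaster reasoned that a carbon group should migrate more reluctantly than a hydrogen atom would. It also expected the product to lie high in energy even with the amino group next to the divalent carbon. From these two thoughts the forecaster concluded that the barrier would be that of a unimolecular skeletal rearrangement of unsaturated carbons. The forecaster argued that the pi system of the vinyl group could interact with the bridging orbitals, and it reasoned that this should keep the barrier from going higher still. Since the forecaster expected the step to cost energy, it guessed a late transition state. It expected the bond to C5 to be considerably stretched there and the bond to C8 to be not yet closed.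

On to the calculation, geometry before energy. The reacting atoms at the saddle point make a ring of three atoms, and the path has a single stage. The bond being made comes out as C9-C8 measuring 1.67 Å at the transition state; for reference, the finished bond is C9-C8 measuring 1.48 Å at the product end of the path. For this new bond, the blind forecast of 1.90 Å for C9-C8 at the transition state came out 0.23 Å too long. The bond being given up starts as C5-C9 measuring 1.48 Å at the reactant end of the path, and the optimised saddle point has C5-C9 measuring 1.75 Å at the transition state. The forecast of 1.98 Å for C5-C9 came out 0.23 Å too long.

Next question: how far along is the electronic reorganisation at that geometry? A convention for later reading: by bond order is meant the Wiberg bond order in the IAO basis, by charge the IAO charge, at B3LYP-D3(BJ)/def2-SVP. The two bonds of the migration appear as C9-C8 with a bond order of 0.61 at the transition state and C5-C9 with a bond order of 0.53. In terms of progress, C9-C8 has covered 58% of the way to its product bond order, and C5-C9 has covered 50% of the way to its product bond order. Averaged over the pair, the two forming and breaking bonds have made 54% of their change in bond order on average. The rest of the skeleton is worth noting too: N1-C6 with a bond order of 1.50 and C8-C6 with a bond order of 1.53 on the amino side, C5-C8 with a bond order of 1.39 and C5-N7 with a bond order of 1.86 on the imine side. Regarding the place of the saddle point on the path, the blind forecast that the transition state would be late does not hold: the saddle point is central.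

A quick look at charges on the three ring atoms, each next to its starting value. C5 has 0.16 e on C5 at the reactant end of the path and 0.23 e on C5 at the transition state. C9 has -0.13 e on C9 at the reactant end of the path and -0.09 e on C9 at the transition state. C8 has -0.16 e on C8 at the reactant end of the path and -0.16 e on C8 at the transition state.

Last, the energies. Convention, said one time for all of them: unless something else is named, an energy here is an electronic energy at ωB97M-V/def2-TZVP on geometries from B3LYP-D3(BJ)/def2-SVP in the gas phase, and a barrier is counted from the minimum at the reactant end of the path. From end to end, the computed path has a reaction energy in electronic energy between the minima at the two ends of the path at ωB97M-V/def2-TZVP//B3LYP-D3(BJ)/def2-SVP in the gas phase that comes to 18.6 kcal/mol. The climb to the three-membered saddle point is a barrier of 60.7 kcal/mol in electronic energy above the minimum at the reactant end of the path at ωB97M-V/def2-TZVP//B3LYP-D3(BJ)/def2-SVP in the gas phase. Set against that number, the blind forecast of 42.0 kcal/mol for the barrier in electronic energy above the minimum at the reactant end of the path at ωB97M-V/def2-TZVP//B3LYP-D3(BJ)/def2-SVP in the gas phase came out 18.7 kcal/mol too low.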